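`[N-:4]=[N+:1]=[O:3].C[C:2]#[C:6]Cc1ccccc1`

A methyl group sits on C2 and a benzyl group on C6, the two carbons of the triple bond, in the reaction as drawn: `[N-:4]=[N+:1]=[O:3].C[C:2]#[C:6]Cc1ccccc1>>C[c:2]1[n:4][n:1][o:3][c:6]1Cc1ccccc1`. The step drawn here, read from left to right, is a 1,3-dipolar cycloaddition of nitrous oxide to an alkyne. The left side holds two molecules. One is the chain of three atoms N4, N1 and O3, joined by the double bonds N1-N4 and O3-N1, with a negative formal charge on the terminal N4 and a positive formal charge on the central N1. The other is an alkyne whose triple bond stands inside its carbon chain, with no hydrogen on C2 or C6. The benzyl group reaches C6 through its methylene carbon, which carries a phenyl ring. The right side holds one molecule, uncharged as drawn, built on a five-membered ring in which C2 and C6 are neighbours, N1 stands between N4 and O3, and the methyl and benzyl groups are the ring's two substituents. Two bonds form: O3-C6 joins the oxygen end of the chain to the benzyl-bearing carbon, and N4-C2 joins the nitrogen end to the methyl-bearing carbon. No pair of atoms bonded on the left is parted on the right. Electronic energies in the gas phase are used throughout; one set of geometries, optimised at B3LYP-D3(BJ)/def2-SVP, serves both levels; reaction energies are differences between the separate, relaxed molecules of the two sides. This step's reaction energy reads -38.8 kcal/mol at B3LYP/def2-SVP and -45.2 kcal/mol at B3LYP-D3(BJ)/def2-SVP: a shift of -6.4 kcal/mol. Within the class, over 56 counted steps, the shift has a median of -5.3 kcal/mol, eight of ten from -6.6 kcal/mol to -4.1 kcal/mol; this step is among those counted and lies inside that span. On a further step of the class, the reaction energy at B3LYP-D3(BJ)/def2-SVP is estimated as the one at B3LYP/def2-SVP less 5.3 kcal/mol, allowing 1.3 kcal/mol (how far the span above reaches from its median); what the margin covers is the shift's spread among the counted steps, not the error of either level. Worked on this step, -38.8 kcal/mol less 5.3 kcal/mol makes -44.1 kcal/mol; the calculation at B3LYP-D3(BJ)/def2-SVP has -45.2 kcal/mol; 1.1 kcal/mol apart, inside the margin.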